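`C=C[N:2]=[N+:3]=[N-:7].C[C:9]#[C:4]c1ccccn1>>C=C[n:2]1[n:3][n:7][c:9](C)[c:4]1-c1ccccn1`

`C=C[N:2]=[N+:3]=[N-:7].CC(=O)OC[C:4]#[C:9]C>>C=C[n:2]1[n:3][n:7][c:9](C)[c:4]1COC(C)=O`

Read from left to right, both reactions drawn here are of one class: each is a 1,3-dipolar cycloaddition of an azide to an alkyne.

In both the 2-pyridyl member and the acetoxymethyl member, the same azide reacts: vinyl azide, with the vinyl group on N2, N3 in the middle of the nitrogen chain and N7 at its end. In both, the partner is an alkyne whose triple bond C4-C9 carries a methyl group on C9. Two bonds form, N2-C4 and N7-C9, and these join the two ends of the nitrogen chain to the two alkyne carbons. No bond breaks as drawn; N3-N7 and C4-C9 remain as bonds of the new ring.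

The one group that is changed stands on C4, an end of the new bond N2-C4. In the 2-pyridyl member it is a pyridine ring, joined to C4 through the ring carbon next to the ring nitrogen. In the acetoxymethyl member it is a methylene group joined to C4, and that methylene bears the oxygen of an acetate ester. Each product is a triazole, a five-membered ring of three adjacent nitrogens and two carbons. Its ring carries the vinyl group on N2, the methyl group on C9 and the changed group on C4.

Gaps of 1.0 kcal/mol or less are left uncalled; no structure is optimised anew in the solvent model: the geometries are the gas-phase ones; all barriers here are electronic energies from one level, B3LYP-D3(BJ)/def2-SVP; a barrier means, for both members, the height above the separated molecules.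

The barriers in the gas phase are 13.2 kcal/mol for the 2-pyridyl member and 14.3 kcal/mol for the acetoxymethyl member; the 2-pyridyl member's is the lower by 1.1 kcal/mol.

In a conductor-like polarizable continuum model of acetonitrile the calculation gives 16.5 kcal/mol for the 2-pyridyl member and 15.9 kcal/mol for the acetoxymethyl member; the gap, 0.6 kcal/mol, is too close to call.

Set against the gas phase, the conductor-like model of acetonitrile moves the 2-pyridyl member's barrier by +3.3 kcal/mol and the acetoxymethyl member's by +1.6 kcal/mol: the gap (the acetoxymethyl member's barrier less the 2-pyridyl member's) goes from +1.1 kcal/mol to -0.6 kcal/mol and so moves by 1.7 kcal/mol.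

For the 420 pairs counted in this class, which 327 reactions make up, the median size of a barrier's move is 2.0 kcal/mol, that of a gap's move 0.3 kcal/mol; 0.8 kcal/mol or less is the move of eight gaps in ten; among the 226 pairs with a called gap in the gas phase the order is the same in the conductor-like model of acetonitrile for 185, the other way round for none and too close to call for 41; the count takes in this pair too.

When a further pair of the class is taken up, the gap in the gas phase carries over to the conductor-like model of acetonitrile as it is, within 0.8 kcal/mol in eight cases of ten; a single barrier is another matter: its median move, 2.0 kcal/mol, is at least twice the gap's, 0.3 kcal/mol; these numbers are on the change of medium alone, not on how true the continuum model is.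

Worked on this pair: a move of 1.7 kcal/mol, beyond the allowance of 0.8 kcal/mol; and the order that is called in the gas phase cannot be called in the conductor-like model of acetonitrile.

How often such an estimate holds was counted on some computed cases of the class; for further cases it may hold less often.

On the same geometries the more reliable ωB97M-V/def2-TZVP gives gas-phase barriers of 20.3 kcal/mol for the 2-pyridyl member and 20.5 kcal/mol for the acetoxymethyl member.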